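A: Begin with what the forecaster could see. It had the two drawn structures, `C#CC#C[C@H]1CO1` and `C1=C=CCOC=C=1`, the bonds that change, and the method and medium. It had no energy, no length and no geometry from the calculation.

B: And what do the structures say on their own?

A: Here is the labelled reaction: `C1[O:3][C@H:1]1[C:4]#[C:7][C:2]#[CH:6]>>C1[O:3][CH:6]=[C:2]=[C:7]=[C:4]=[CH:1]1`. The starting material is a three-membered ring of O3, C1 and a methylene carbon, and C1 carries a chain of four carbons, C4, C7, C2 and C6. In the step C1-O3 breaks and C6-O3 forms. The methylene carbon stays bonded to C1 and to O3, so the product is a ring of seven atoms. The reacting atoms themselves make a ring of six at the transition state.

B: What happens to the chain as drawn?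

A: Two triple bonds become four cumulated double bonds running from C1 to C6.

B: How did the forecaster get from there to a barrier?

A: The forecaster reasoned that a cumulated chain of that length could not stay linear inside a seven-membered ring. It expected the product to be badly bent and the step to cost a great deal of energy. Opening the small ring should help oxygen leave C1, but the forecaster thought that this help would not pay for the bent ring. It also expected the chain to reorganize heavily before oxygen could reach its far end. From all this it guessed a high barrier.

B: And the look of the transition state?

A: The forecaster argued that so costly a step should have a transition state like the product. It expected the old carbon-oxygen bond to be stretched a long way by then. The new one should already be close to a normal single bond, somewhat elongated.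

B: Then the geometry. Where do the two carbon-oxygen bonds stand at the saddle point?

A: The calculation gives lengths of 2.08 Å for C6-O3 and 1.92 Å for C1-O3 at the transition state. For reference it gives C1-O3 measuring 1.43 Å at the reactant end of the path, and C6-O3 measuring 1.33 Å at the product end of the path.

B: Lengths are one yardstick. How far has each bond changed?

A: A word on the yardstick: the bond orders are of Wiberg's kind, in the IAO basis and the charges are IAO charges, at B3LYP-D3(BJ)/def2-SVP. By that count C1-O3 stands at 50% of its change in bond order at the transition state, while C6-O3 stands at 27% of its change in bond order. Averaged, the two forming and breaking bonds have made 38% of their change in bond order on average.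

B: Is it still a single event?

A: Along the path the bonds change in one stage, and along the path C6-O3 lags behind C1-O3.

B: Now the energy. Counted how?

A: The convention is this: unless something else is named, an energy here is an electronic energy at ωB97M-V/def2-TZVP on geometries from B3LYP-D3(BJ)/def2-SVP in the gas phase, and a barrier is counted from the minimum at the reactant end of the path. The calculation gives a 75.8 kcal/mol barrier in electronic energy above the minimum at the reactant end of the path at ωB97M-V/def2-TZVP//B3LYP-D3(BJ)/def2-SVP in the gas phase. For the whole step it gives a reaction energy of 39.7 kcal/mol in electronic energy between the minima at the two ends of the path at ωB97M-V/def2-TZVP//B3LYP-D3(BJ)/def2-SVP in the gas phase.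

B: Take the guesses one at a time. The height?

A: On the height, the blind forecast of 55.0 kcal/mol for the barrier in electronic energy above the minimum at the reactant end of the path at ωB97M-V/def2-TZVP//B3LYP-D3(BJ)/def2-SVP in the gas phase came out 20.8 kcal/mol too low.

B: The forming bond?

A: For that bond, the blind forecast of 1.85 Å for C6-O3 at the transition state came out 0.23 Å too short.

B: The breaking bond?

A: There, the forecast of 2.20 Å for C1-O3 came out 0.28 Å too long.

B: And the place of the saddle point on the path?

A: On that, the blind forecast that the transition state would be late does not hold: the saddle point is early.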